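The tert-butyl member: `CC(C)(C)/[CH:3]=[CH:6]/[N+](=O)[O-].FC(F)(F)[C:4](=[O:9])[O:5][OH:10]>>CC(C)(C)[C@H:3]1[C@H:6]([N+](=O)[O-])[O:10]1.FC(F)(F)[C:4]([OH:9])=[O:5]`

The isopropyl member: `CC(C)/[CH:3]=[CH:6]/[N+](=O)[O-].FC(F)(F)[C:4](=[O:9])[O:5][OH:10]>>CC(C)[C@@H:3]1[C@@H:6]([N+](=O)[O-])[O:10]1.FC(F)(F)[C:4]([OH:9])=[O:5]`

As drawn, from left to right, either reaction is an epoxidation of an alkene by a peracid (the Prilezhaev reaction).

In the tert-butyl member and the isopropyl member alike, the oxidant is the same peracid, and the alkene carries the same nitro group. The peracid has a trifluoromethyl group on C4. C4 is double-bonded to O9 and single-bonded to O5, O5 is joined to O10, and O10 carries H10. The alkene has its double bond between C3 and C6, and the nitro group sits on C6 through its nitrogen.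

The bond changes are the same in both. O10 is the oxygen handed over: C3-O10 forms and C6-O10 forms, while O10-O5 breaks and O10-H10 breaks. H10 ends up on O9, where H10-O9 forms. C3-C6 drops to a single bond, C4-O9 drops to a single bond, and O5-C4 rises to a double bond.

The one change is the group on C3. The tert-butyl member has a carbon there bearing three methyl groups; the isopropyl member has a carbon there bearing two methyl groups and a hydrogen. Either way, the group stands directly on a reacting atom, the carbon that gains the bond to O10.

Each reaction gives an epoxide, a three-membered ring of two carbons and one oxygen, with the nitro group on one ring carbon and the tert-butyl or isopropyl group on the other. The second product in both members is trifluoroacetic acid.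

No lower barrier is named where the two lie within 1.0 kcal/mol; each structure is optimised at B3LYP-D3(BJ)/def2-SVP, and the harmonic frequencies are computed on it at the same level; the level B3LYP-D3(BJ)/def2-SVP and the gas phase apply to every barrier here; both members' barriers are counted from the separated molecules; the free energies are for 298.15 K, each molecule taken as an ideal gas at 1 atm; two freely moving molecules have become one body at the saddle point, which trades translation and rotation for vibration, and the free energy counts this trade where the electronic energy does not. For the tert-butyl member the barrier in electronic energy is 10.9 kcal/mol, for the isopropyl member it is 11.0 kcal/mol; with 0.1 kcal/mol between the two, the barriers are too close to call. In free energy one finds a barrier of 22.1 kcal/mol for the tert-butyl member and of 20.3 kcal/mol for the isopropyl member; the gap is 1.8 kcal/mol, and the lower barrier is the isopropyl member's. The barriers move by +11.2 kcal/mol for the tert-butyl member and by +9.3 kcal/mol for the isopropyl member between electronic energy and free energy; the gap between the two, counted as the isopropyl member's barrier less the tert-butyl member's, changes from +0.1 kcal/mol to -1.8 kcal/mol, by 1.9 kcal/mol. With 551 pairs of 404 reactions of this class counted, a single barrier moves by a median of 10.9 kcal/mol, the gap of a pair by a median of 0.3 kcal/mol, signs left aside; eight of ten gaps stay within 0.8 kcal/mol; among the 390 pairs with a called gap in electronic energy the order is the same in free energy for 361, the other way round for none and too close to call for 29; the count takes in this pair too. When a further pair of the class is taken up, what the gap is in electronic energy serves as the estimate in free energy, and eight of ten stay within 0.8 kcal/mol of that; against a gap's 0.3 kcal/mol, a barrier's own median move is 10.9 kcal/mol: twice as much or more; the 0.8 kcal/mol comes from the spread of the gaps' moves and says nothing of the error of the harmonic treatment. With 1.9 kcal/mol, the move of this pair's gap lies beyond the allowance of 0.8 kcal/mol; too close to call in electronic energy, the pair's order is called in free energy: the isopropyl member has the lower barrier.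

How often such an estimate holds was counted on some computed cases of the class; for further cases it may hold less often.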